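`c1([c:2]c(C(NCCC2CCCCC2)=O)ccc1C)N(C(c1ccc(cc1)O)=O)C[CH:3]=[CH2:7]`

How close do C2 and C7 stand at the transition state of this ring closure? Here is the step, with its reacting atoms labelled: `c1([c:2]c(C(NCCC2CCCCC2)=O)ccc1C)N(C(c1ccc(cc1)O)=O)C[CH:3]=[CH2:7]>>c1cc(C)c2[c:2](c1C(=O)NCCC1CCCCC1)[CH2:7][CH:3]CN2C(=O)c1ccc(O)cc1`. The reaction is a six-membered ring closure by an aryl radical on an allyl group.

Read the left side with me. What is C2? It is the aryl carbon with the open valence, and you find it between two ring carbons: one bears the amide side chain, the other bears the nitrogen. What does that nitrogen carry? It carries a para-hydroxybenzoyl group and the allyl group, in which C3 is the inner alkene carbon and C7 the terminal methylene. A methyl group stands on the ring carbon next to the nitrogen-bearing carbon, on the side away from C2.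

Now compare the right side. C7-C2 forms, C7-C3 falls to a single bond, and the unpaired electron is drawn on C3. So two questions are open: how far apart are C2 and C7 at the transition state, and how much has the double bond changed there?

The transition state shows C7-C2 of length 2.30 Å in the transition structure, with C7-C3 at 1.35 Å at the saddle. Now place the other pictures beside it. The reactant has C7-C3 of length 1.32 Å at the reactant end. The product has a C7-C3 separation of 1.49 Å at the path's product end, alongside C7-C2 measuring 1.52 Å at the product end.

How high is the climb, and where does the step finish? For the energies, the zero is the minimum on the reactant side, with gas-phase electronic energy. The source of both energies and geometries is the neural network potential OrbMol v2. The computation yields a 5.5 kcal/mol barrier. For the whole step, you have a -33.5 kcal/mol reaction energy, between the path's two minima. The barrier rests on a single initial conformer. The potential imitates ωB97M-V with def2-TZVPD.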